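We have four bonds to settle in `O=[c:9]1[o:1][n:7][c:4](-[c:8]2ccc(-c3ccoc3)nc2)[o:6]1>>O=[C:9]=[O:1].c1cc(-c2cc[c:8]([N:7]=[C:4]=[O:6])cn2)co1`. C8-N7 forms, C8-C4 breaks, N7-O1 breaks and C9-O6 breaks. As drawn, from left to right, this step is a loss of carbon dioxide from a dioxazolone to an isocyanate (the Lossen type).

Let us read the drawing slowly. The ring on the left has five atoms, C9, O1, N7, C4 and O6, and C9 carries an exocyclic oxygen. C8 belongs to a six-membered ring with one nitrogen in it, and that ring also carries a furan ring. C8 is bonded to C4 on the left and to N7 on the right. On the right, C9 stands with O1 and its exocyclic oxygen as carbon dioxide, while N7, C4 and O6 make up the isocyanate. C4-O6 rises to a double bond, and O1-C9 rises to a double bond as well.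

One saddle point joins these two ends. How high is it? And when one of us says "the barrier", which number do we mean: which kind of energy, and which level of theory?

We fix our terms here: barriers are counted from the reactant at its lowest located minimum; unless something else is named they are given in electronic energy, in the gas phase, at ωB97M-V/def2-TZVP//B3LYP-D3(BJ)/def2-SVP. On that footing the calculation finds a barrier of 44.6 kcal/mol in electronic energy above the reactant at its lowest located minimum at ωB97M-V/def2-TZVP//B3LYP-D3(BJ)/def2-SVP in the gas phase.

Now we walk away from the bare electronic energy, one kind at a time. With the zero-point energy included, our board carries a barrier of 41.5 kcal/mol in electronic energy with zero-point energy above the reactant at its lowest located minimum at ωB97M-V/def2-TZVP//B3LYP-D3(BJ)/def2-SVP in the gas phase. Beside it we note that going from electronic energy to electronic energy with zero-point energy at B3LYP-D3(BJ)/def2-SVP in the gas phase lowers the barrier, counted from the reactant at its lowest located minimum, by 3.1 kcal/mol. For the enthalpy we write down a barrier of 42.2 kcal/mol in enthalpy above the reactant at its lowest located minimum at ωB97M-V/def2-TZVP//B3LYP-D3(BJ)/def2-SVP in the gas phase. Next to that entry, going from electronic energy to enthalpy at B3LYP-D3(BJ)/def2-SVP in the gas phase lowers the barrier, counted from the reactant at its lowest located minimum, by 2.4 kcal/mol.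

The free energy of activation is the difference in Gibbs free energy between the saddle point and the reactant in its standard state, the quantity that enters the rate constant of transition-state theory.

Here the calculation offers a barrier of 40.2 kcal/mol in free energy (harmonic, 1 atm) above the reactant at its lowest located minimum at ωB97M-V/def2-TZVP//B3LYP-D3(BJ)/def2-SVP in the gas phase. Alongside it, going from electronic energy to free energy (harmonic, 1 atm) at B3LYP-D3(BJ)/def2-SVP in the gas phase lowers the barrier, counted from the reactant at its lowest located minimum, by 4.4 kcal/mol. Treating the low modes after Grimme, we have a barrier of 40.6 kcal/mol in free energy (low modes after Grimme, 1 atm) above the reactant at its lowest located minimum at ωB97M-V/def2-TZVP//B3LYP-D3(BJ)/def2-SVP in the gas phase. On the same line of the board, going from electronic energy to free energy (low modes after Grimme, 1 atm) at B3LYP-D3(BJ)/def2-SVP in the gas phase lowers the barrier, counted from the reactant at its lowest located minimum, by 4.0 kcal/mol.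

Then we change the standard state and write a barrier of 40.2 kcal/mol in free energy (harmonic, 1 M) above the reactant at its lowest located minimum at ωB97M-V/def2-TZVP//B3LYP-D3(BJ)/def2-SVP in the gas phase. Its partner with the low modes after Grimme is a barrier of 40.6 kcal/mol in free energy (low modes after Grimme, 1 M) above the reactant at its lowest located minimum at ωB97M-V/def2-TZVP//B3LYP-D3(BJ)/def2-SVP in the gas phase. Beside these two entries, going from electronic energy to free energy (harmonic, 1 M) at B3LYP-D3(BJ)/def2-SVP in the gas phase lowers the barrier, counted from the reactant at its lowest located minimum, by 4.4 kcal/mol. Likewise, going from electronic energy to free energy (low modes after Grimme, 1 M) at B3LYP-D3(BJ)/def2-SVP in the gas phase lowers the barrier, counted from the reactant at its lowest located minimum, by 4.0 kcal/mol.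

Now we hold the geometries still and change only the method and basis set. Side by side, the barrier in electronic energy above the reactant at its lowest located minimum in the gas phase, always with the saddle point and the minima on both sides as optimised at B3LYP-D3(BJ)/def2-SVP, comes to 41.7 kcal/mol at B3LYP-D3(BJ)/def2-SVP, 40.9 kcal/mol at B3LYP/6-31G(d), 49.1 kcal/mol at PBE0-D3(BJ)/def2-SVP, 46.3 kcal/mol at PBE0-D3(BJ)/def2-TZVP and 44.6 kcal/mol at ωB97M-V/def2-TZVP. We take the shifts one at a time. Set against B3LYP-D3(BJ)/def2-SVP, B3LYP/6-31G(d)//B3LYP-D3(BJ)/def2-SVP moves the barrier, counted from the reactant at its lowest located minimum, by 0.8 kcal/mol, which counts as about the same, both in electronic energy in the gas phase. Turning to the other functional, set against B3LYP-D3(BJ)/def2-SVP, PBE0-D3(BJ)/def2-SVP//B3LYP-D3(BJ)/def2-SVP raises the barrier, counted from the reactant at its lowest located minimum, by 7.4 kcal/mol, both in electronic energy in the gas phase. With its triple-zeta basis, set against B3LYP-D3(BJ)/def2-SVP, PBE0-D3(BJ)/def2-TZVP//B3LYP-D3(BJ)/def2-SVP raises the barrier, counted from the reactant at its lowest located minimum, by 4.6 kcal/mol, both in electronic energy in the gas phase.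

Where does the step lead?

The path closes with a -45.8 kcal/mol reaction energy in electronic energy between the minima at the two ends of the path at B3LYP-D3(BJ)/def2-SVP in the gas phase.

The step shows a -40.7 kcal/mol reaction energy in electronic energy between the minima at the two ends of the path at ωB97M-V/def2-TZVP//B3LYP-D3(BJ)/def2-SVP in the gas phase.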